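Both members share one skeleton. In the amino member, `C/[C:7](N)=[C:5](/N)[CH2:4][C:6](=O)O`, a carboxyl group hangs by its carbon C6 on the methylene carbon C4. C4 is joined to C5, which bears an amino group and is double-bonded to C7. C7 carries a methyl group.

What is changed? The remaining group on C7 is an amino group in one member and a hydrogen in the other, `C/[CH:7]=[C:5](/N)[CH2:4][C:6](=O)O`. C7 is an atom that receives a bond in the step.

What must happen is the same on both sides. C6-C7 forms and C4-C6 breaks. C4-C5 rises to a double bond and C5-C7 drops to a single bond. The reacting atoms form a ring of four atoms at the transition state.

What would one expect from the structures alone? The forecaster pictured C7 as the attacking end that reaches for the carboxyl carbon. It reasoned that an amino group placed directly on C7 would push density toward C5 and would not help the attack. The forecaster argued that C7 would have to hold many groups at once at the transition state, and that the amino group would give up its conjugation with the double bond in the product. The forecaster therefore expected the hydrogen member to have the lower barrier, with a moderate gap between the two.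

For the energies, the level is ωB97M-V/def2-TZVP//B3LYP-D3(BJ)/def2-SVP in the gas phase and the energies are given in electronic energy, unless something else is named; a barrier is counted from the minimum at the reactant end of the path. On the order of the two barriers, the blind forecast that the hydrogen member would have the lower barrier does not hold: the barrier in electronic energy above the minimum at the reactant end of the path at ωB97M-V/def2-TZVP//B3LYP-D3(BJ)/def2-SVP in the gas phase for the hydrogen member, 61.2 kcal/mol, is higher than that for the amino member, 52.6 kcal/mol. The blind forecast of 3.0 kcal/mol for the gap by which the hydrogen member would lie below the other, both barriers taken in electronic energy above the minimum at the reactant end of the path at ωB97M-V/def2-TZVP//B3LYP-D3(BJ)/def2-SVP in the gas phase, came out 11.6 kcal/mol too large. In the calculation, the barrier in electronic energy above the minimum at the reactant end of the path at ωB97M-V/def2-TZVP//B3LYP-D3(BJ)/def2-SVP in the gas phase of the amino member lies 8.6 kcal/mol below that of the hydrogen member.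

How do the two transition states compare? As a convention, charges are IAO charges and bond orders are Wiberg bond orders in the IAO basis, at B3LYP-D3(BJ)/def2-SVP. The bond at the changed atom is C6-C7, and at the transition state of the amino member, C4-C6 is less advanced than C6-C7. Likewise, at the transition state of the hydrogen member, C6-C7 is further along than C4-C6. As to evenness, the synchronicity at the transition state of the hydrogen member, 0.63, is larger than that at the transition state of the amino member, 0.55.

Which charges sit on the reacting atoms? At the changed carbon, the charge on C7 at the transition state of the hydrogen member, -0.21 e, is more negative than that at the transition state of the amino member, 0.05 e. At the migrating carbon, the charge on C6 at the transition state of the hydrogen member, 0.49 e, is more positive than that at the transition state of the amino member, 0.46 e. Beyond that, the two members are about the same in the mean share of their change in bond order that the two forming and breaking bonds have made and the charge on C4, all at the transition state, and the transition state is central in both members.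

Where does the step end? The computed end points show that the reaction energy in electronic energy between the minima at the two ends of the path at ωB97M-V/def2-TZVP//B3LYP-D3(BJ)/def2-SVP in the gas phase for the hydrogen member, -0.9 kcal/mol, is lower than that for the amino member, 1.1 kcal/mol.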